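Read the groups off the drawing first, at the reacting atoms of `O=[C:9](O)[NH2:8].CN[CH:3]=[CH2:5]>>CN[CH:3]([C:9](=O)O)[CH2:5][NH2:8]`. What changes in this step is this: a carbon-carbon bond forms, a carbon-nitrogen bond forms, a carbon-nitrogen bond breaks and a carbon-carbon double bond becomes a single bond; the class of this step holds steps that start from two molecules, taken from a public data set and computed anew, that share one pattern of such changes with it. Membership goes by the changing bonds and by which of them share an atom, not by what else the molecules bear; the largest member has 10 non-hydrogen atoms.

What sits on those atoms? The molecule on the left is carbamic acid: C9 bears a doubly bonded oxygen and a hydroxyl group, and its third bond runs to the amino nitrogen N8, which carries two hydrogens. The molecule on the right is an enamine: C3 bears one hydrogen and the nitrogen of a methylamino group, and its double bond runs to C5, a methylene end. Which bonds change, then? Two bonds form, C3-C9 and C5-N8; C9-N8 breaks; C3-C5 drops to a single bond. At the saddle point C3, C5, N8 and C9 form a ring of four atoms. And what is new in the product `CN[CH:3]([CH2:5][NH2:8])[C:9](=O)O`? C3 now bears the carboxylic acid group built on C9, beside its methylamino group and its hydrogen, and the methylene C5 now carries the amino group of N8.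

Barriers from the separated molecules, in electronic energy, in the gas phase, on geometries optimised at B3LYP-D3(BJ)/def2-SVP. Between M06-2X/def2-TZVP and ωB97M-V/def2-TZVP this step's barrier moves by -1.6 kcal/mol: from 64.8 kcal/mol to 63.2 kcal/mol. The class's own record, 217 steps computed alike: a median move of -0.9 kcal/mol, eight of ten from -2.0 kcal/mol to +0.2 kcal/mol: this step lies inside that span. The class's median move, -0.9 kcal/mol, is smaller than the allowance, so it is the allowance that counts; the barrier at ωB97M-V/def2-TZVP of a next step computed alike is estimated by its barrier at M06-2X/def2-TZVP with the class's median added, give or take 1.1 kcal/mol: of the steps counted, eight of ten or more bear that out. Left as it stands, this step's 64.8 kcal/mol at M06-2X/def2-TZVP lies 1.6 kcal/mol from its barrier at ωB97M-V/def2-TZVP; with the median added the sum reads 63.9 kcal/mol and misses by 0.7 kcal/mol: within the allowance. This step belongs to the 217 steps counted.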